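Which bonds change, and between which atoms, in `N#C[C:5]1=[CH:8]C[CH:3]=[CH:6]1.N#C[C:9]#[CH:2]>>N#C[C:5]1=[CH:6][C@H:3]2C[C@@H:8]1[C:9](C#N)=[CH:2]2`, and what barrier does this step carry?

In the ring of `N#C[C:5]1=[CH:8]C[CH:3]=[CH:6]1`, a cyano group sits on C5, which bears no hydrogen. C5 is doubly bonded to C8 and singly bonded to C6, and C6 is doubly bonded to C3. Each of C8, C6 and C3 bears one hydrogen. The ring closes through a methylene carbon, unlabelled, which is bonded to both C3 and C8. The four carbons C8, C5, C6 and C3 make up the diene, with C8 and C3 as its ends, so the cyano group stands on an inner diene carbon directly bonded to the end C8. The end C3 has only hydrogen and the methylene carbon as its neighbours beyond the diene. In `[CH:2]#[C:9]C#N`, the triple bond joins C9, which bears a cyano group, to C2, which bears one hydrogen.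

The step drawn here, read from left to right, is a Diels-Alder reaction with an alkyne as the dienophile.

Two bonds form, and both join the two molecules. C8-C9 links the diene end beside the substituted C5 to the alkyne carbon with the cyano group. C3-C2 links the other diene end to the alkyne carbon with the hydrogen. Within the former diene, C5-C6 rises to a double bond, C8-C5 drops to a single bond, and C6-C3 drops to a single bond. C9-C2, a triple bond in the reactant, is a double bond in the product.

The product `N#C[C:9]1=[CH:2][C@H:3]2[CH:6]=[C:5](C#N)[C@@H:8]1C2` is bicyclic: the methylene carbon now bridges C3 and C8, the two stereocentres as drawn, and C8 stands between the two cyano-bearing carbons C5 and C9.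

Counted from the separated molecules; in this class two molecules meet at the saddle point; all at B3LYP-D3(BJ)/def2-SVP, geometries and harmonic frequencies too, as ideal gases at 298.15 K and 1 atm each. Added here are the changes in zero-point energy and thermal enthalpy and the entropy term, which is minus the temperature times the change in entropy. This reaction's barrier: 12.7 kcal/mol in electronic energy, 25.0 kcal/mol in free energy; the correction is +12.3 kcal/mol. By itself the entropy term is +11.8 kcal/mol: two molecules that moved freely are one unit at the saddle point, and that motion is now vibration. 78 reactions counted for the class: a median correction of +12.2 kcal/mol, four in five between +11.3 kcal/mol and +12.6 kcal/mol; here it lies inside that range. Among these reactions a correction of +12.2 kcal/mol brought the electronic barrier to the one in free energy, within a margin of 0.9 kcal/mol, in at least four cases in five. This reaction's own sum, 24.9 kcal/mol, misses the computed 25.0 kcal/mol by 0.1 kcal/mol: inside the margin.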